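`O=C(C(F)(F)F)/[CH:8]=[S+:2]/[O-:9].CC(=O)OCC[C:5]#[CH:1]`

We have two bonds to make on this board, C8-C5 and O9-C1, and the reaction in front of us is `O=C(C(F)(F)F)/[CH:8]=[S+:2]/[O-:9].CC(=O)OCC[C:5]#[CH:1]>>CC(=O)OCC[C:5]1=[CH:1][O:9][S:2][C@H:8]1C(=O)C(F)(F)F`. As drawn, from left to right, this step is a 1,3-dipolar cycloaddition of a sulfine (a thiocarbonyl oxide) to an alkyne. This sulfine has two forms, and this step starts from the one with the larger group on carbon across from the oxygen; its barrier and reaction energy count from that form alone. Let us sort out who brings what: partner A is `O=C(/[CH:8]=[S+:2]/[O-:9])C(F)(F)F`, which bears S2, C8 and O9, and partner B is `[CH:1]#[C:5]CCOC(C)=O`, which bears C1 and C5.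

Nothing is drawn as breaking outright. C8-S2 is drawn double on the left and single on the right, and C5-C1 is drawn triple on the left and double on the right. S2 carries a formal positive charge and O9 a negative one. C8 bears a hydrogen and a carbonyl group with a trifluoromethyl group on it. C5 bears a two-carbon chain ending in an acetate ester, and C1 bears a hydrogen. The drawn product is a five-membered ring with oxygen and sulfur side by side.

So what do we ask? How far apart are the new partners at the saddle point, and is either new bond further along? At the saddle point we find C8-C5 at 2.24 Å and O9-C1 at 2.04 Å at the transition state. At the other end of the path stand a C8-C5 distance of 1.52 Å at the product end of the path and an O9-C1 distance of 1.36 Å.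

To follow each bond's progress, note that by bond order is meant the Wiberg bond order in the IAO basis, by charge the IAO charge. Here the bond order of C8-C5 at the transition state, 0.34, and that of O9-C1, 0.37, are about the same. C8-C5 has covered 34% of the way to its product bond order at the transition state, and O9-C1 has covered 33% of the way to its product bond order. C8-C5 and O9-C1 are about equally far along at the transition state. The path runs in one stage, and the transition state is early.

What of C8-S2, C5-C1 and S2-O9 at that point? The saddle point has a C8-S2 bond order of 1.27 at the transition state, with a C5-C1 bond order of 2.42 and an S2-O9 bond order of 1.19.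

Now we can turn to energies. The setting, unless another is named: electronic energy, B3LYP-D3(BJ)/def2-SVP, the gas phase, with a barrier measured from the complex of the two partners.

Which way do electrons go between the partners? For the frontier orbitals, the gap from the HOMO of partner A to the LUMO of partner B, 8.4 eV, is larger than the gap from the HOMO of partner B to the LUMO of partner A, 3.3 eV.

How high is the climb? The calculation gives a 22.4 kcal/mol barrier above the complex of the two partners, in electronic energy at B3LYP-D3(BJ)/def2-SVP in the gas phase.

What does it cost to bend each partner into its shape at the saddle point? The electronic distortion energy of partner A at B3LYP-D3(BJ)/def2-SVP in the gas phase, 13.7 kcal/mol, and that of partner B, 13.8 kcal/mol, are about the same. Against that cost stands an electronic interaction energy of -16.7 kcal/mol between the two distorted partners at the transition state at B3LYP-D3(BJ)/def2-SVP in the gas phase.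

And where does the step end? The path closes with a -52.9 kcal/mol reaction energy between the minima at the two ends of the path, in electronic energy at B3LYP-D3(BJ)/def2-SVP in the gas phase. A basis as small as def2-SVP describes oxidised sulfur poorly. With the geometries unchanged, a better level, ωB97M-V/def2-TZVP, gives this step a barrier of 31.0 kcal/mol and a reaction energy of -45.4 kcal/mol.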